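Question: when `N#CCN=[N+]=[N-]` adds across the triple bond of `CC#Cc1ccccc1F`, which of the two possible orientations has the lower barrier, and what sets the two transition states apart?

Start with the structures as drawn. In `N#CC[N:6]=[N+:8]=[N-:7]` a chain of three nitrogens runs from N6 through N8 to N7. N6 carries a methylene group that bears the cyano group, N8 in the middle has the formal positive charge, and N7 at the free end has the formal negative charge and no substituent. In `C[C:9]#[C:3]c1ccccc1F` the triple bond joins C9, which bears a methyl group, to C3, which bears a phenyl ring with fluorine on the ring carbon next to the point of attachment. Each end of the nitrogen chain has to bond to one carbon of the triple bond, and the two ends can pair with the two carbons in two ways. Either way a five-membered ring closes, with three nitrogens and two carbons in it.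

Path 1 is `N#CC[N:6]=[N+:8]=[N-:7].C[C:9]#[C:3]c1ccccc1F>>C[c:9]1[n:6](CC#N)[n:8][n:7][c:3]1-c1ccccc1F`. Here N6-C9 and N7-C3 form, and the ring nitrogen with the cyanomethyl group has the methyl-bearing carbon as its neighbour. Path 2 is `N#CC[N:6]=[N+:8]=[N-:7].C[C:9]#[C:3]c1ccccc1F>>C[c:9]1[n:7][n:8][n:6](CC#N)[c:3]1-c1ccccc1F`. Here N6-C3 and N7-C9 form, and the same nitrogen has the fluorophenyl-bearing carbon as its neighbour. Both products carry the same three substituents. They differ only in which substituents stand side by side on the ring.

Two matters are open. How far have the two new bonds of each path come at its transition state? And how high is each barrier?

Take path 1 to its saddle point. The optimised structure has N6-C9 at 2.18 Å and N7-C3 at 2.22 Å at the transition state of path 1. How far a bond has come is read here from its bond order, and the bond orders are of Wiberg's kind, in the IAO basis, at B3LYP-D3(BJ)/def2-SVP. Within this pair, N6-C9 and N7-C3 are about equally far along at the transition state of path 1.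

Now path 2, from the same two molecules. Its optimised structure has N6-C3 at 2.25 Å and N7-C9 at 2.14 Å at the transition state of path 2. For this pair, at the transition state of path 2, N7-C9 and N6-C3 are about equally far along.

Next come the heights of the two saddle points. For all that follows, unless the sentence names something else, read every energy as electronic energy at ωB97M-V/def2-TZVP on geometries from B3LYP-D3(BJ)/def2-SVP in the gas phase and every barrier as measured from the separated molecules. Going from path 2 to path 1 raises the barrier in electronic energy above the separated molecules at ωB97M-V/def2-TZVP//B3LYP-D3(BJ)/def2-SVP in the gas phase by 2.0 kcal/mol, from 18.5 kcal/mol to 20.5 kcal/mol. Path 2 is favoured over path 1, of the paths computed.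

What sets the two transition states apart? Begin with how much of the bond making has happened on each path. The mean share of their change in bond order that the two forming bonds have made at the transition state of path 2, 22%, and that at the transition state of path 1, 22%, are about the same. Where along its path does each transition state stand? In the calculation, the transition state is early in both paths. How evenly is the work shared between the two bonds of a pair? The synchronicity at the transition state of path 2, 0.90, is smaller than that at the transition state of path 1, 0.98.

The lengths can be set against each other within each structure. On path 1, N7-C3 at the transition state of path 1, 2.22 Å, is longer than N6-C9, 2.18 Å. On path 2, N7-C9 at the transition state of path 2, 2.14 Å, is shorter than N6-C3, 2.25 Å.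

What of the two products, each taken from the same starting molecules? The reaction energy in electronic energy between the separate, relaxed molecules of the two sides at ωB97M-V/def2-TZVP//B3LYP-D3(BJ)/def2-SVP in the gas phase on path 1, -71.8 kcal/mol, is higher than that on path 2, -73.4 kcal/mol.

How far does the gap between the barriers hang on the method behind the energies? For comparison, the barrier in electronic energy above the separated molecules at B3LYP-D3(BJ)/def2-SVP in the gas phase on path 1, 15.2 kcal/mol, is higher than that on path 2, 12.8 kcal/mol.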